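`C[Si](C)(C)O[C:7]1=[CH:2][C@@H:8](C)[S:6](=O)(=O)[CH2:5]1`

A: One group changes and nothing else: the trimethylsiloxy group on C7 of `C[C@@H]1C=C(O[Si](C)(C)C)CS1(=O)=O` gives way to the oxazol-2-yl group in `C[C@@H]1C=C(c2ncco2)CS1(=O)=O`.

B: And the reaction itself?

A: As drawn for the trimethylsiloxy member, the ring gives up sulfur dioxide and opens to a diene: `C[Si](C)(C)O[C:7]1=[CH:2][C@@H:8](C)[S:6](=O)(=O)[CH2:5]1>>C[Si](C)(C)O[C:7](/[CH:2]=[CH:8]/C)=[CH2:5].O=[S:6]=O`. The oxazol-2-yl member undergoes the same change on the same labels. C8-S6 breaks and C5-S6 breaks in the same step. C8-C2 rises to a double bond, C7-C5 rises to a double bond, and C2-C7 drops to a single bond.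

B: Where does the varied group sit relative to all that?

A: On C7. No bond to C7 breaks. It is the neighbour of C5, an atom whose bond to S6 breaks, and C8 is joined to C7 through C2.

B: Three questions, then. How high is the barrier with each group? Which breaking bond answers to the change of group? And where does the step end?

A: Energies are given in electronic energy at ωB97M-V/def2-TZVP//B3LYP-D3(BJ)/def2-SVP in the gas phase and a barrier is counted from the reactant at its lowest located minimum, unless something else is named. Going from the trimethylsiloxy member to the oxazol-2-yl member raises the barrier in electronic energy above the reactant at its lowest located minimum at ωB97M-V/def2-TZVP//B3LYP-D3(BJ)/def2-SVP in the gas phase by 3.5 kcal/mol, from 29.4 kcal/mol to 32.9 kcal/mol.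

B: C5 is the neighbour of C7. How long is C5-S6 at each transition state?

A: In the optimised structures, C5-S6 at the transition state of the trimethylsiloxy member, 2.05 Å, is shorter than that bond at the transition state of the oxazol-2-yl member, 2.12 Å.

B: And C8-S6, on the other side of S6?

A: On that side, C8-S6 at the transition state of the oxazol-2-yl member, 2.48 Å, is longer than that bond at the transition state of the trimethylsiloxy member, 2.43 Å.

B: How far has the bond breaking come in each member?

A: By bond order is meant the Wiberg bond order in the IAO basis, at B3LYP-D3(BJ)/def2-SVP. On that scale, the two breaking bonds have made 47% of their change in bond order on average at the transition state of the trimethylsiloxy member, while the two breaking bonds have made 52% of their change in bond order on average at the transition state of the oxazol-2-yl member.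

B: Which of the two bonds has come further in each?

A: At the transition state of the trimethylsiloxy member, C8-S6 is further along than C5-S6. For the other group, at the transition state of the oxazol-2-yl member, C5-S6 is less advanced than C8-S6.

B: How evenly do they change, and where on the path does the saddle point stand?

A: The synchronicity at the transition state of the trimethylsiloxy member, 0.72, and that at the transition state of the oxazol-2-yl member, 0.77, are about the same, and the transition state is central in both members.

B: Now the far end of the step: the diene and sulfur dioxide as separate molecules.

A: For that end, the reaction energy in electronic energy between the separate, relaxed molecules of the two sides at ωB97M-V/def2-TZVP//B3LYP-D3(BJ)/def2-SVP in the gas phase for the oxazol-2-yl member, 19.1 kcal/mol, is higher than that for the trimethylsiloxy member, 16.6 kcal/mol.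

B: Does the C5-S6 distance at the transition state go along with the barrier in this pair?

A: In this pair the lower barrier in electronic energy above the reactant at its lowest located minimum at ωB97M-V/def2-TZVP//B3LYP-D3(BJ)/def2-SVP in the gas phase goes with the shorter C5-S6 distance at the transition state.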